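Which bonds have to be made and broken in `O=[C:9]1[CH2:4][CH2:6][C@@H:2]1c1ncco1>>O=[C:9]=[CH:2]c1ncco1.[CH2:4]=[CH2:6]`, and what stands on each side of the step? As drawn, from left to right, this step is a [2+2] cycloreversion of a cyclobutanone to a ketene and an alkene.

C2-C6 and C4-C9 are the two bonds that break, both of them single bonds of the ring on the left. No pair of atoms that is unbonded on the left becomes bonded on the right: what is new on the product side is a second bond between atoms already joined, at two places. C2-C9 rises to a double bond. C6-C4 rises to a double bond. The reactant, `O=[C:9]1[CH2:4][CH2:6][C@@H:2]1c1ncco1`, is a ketone in a four-membered carbocycle, with an oxazole ring as the substituent on one ring carbon. C9 is the carbonyl carbon of that ketone. C2 carries one hydrogen and the oxazole ring, attached through the oxazole carbon that lies between the ring nitrogen and the ring oxygen; it is a stereocentre as drawn on the left and a doubly bonded carbon on the right. Two molecules stand on the right. The ketene `O=[C:9]=[CH:2]c1ncco1` holds C9 and C2, with C9 doubly bonded to both oxygen and C2. The alkene `[CH2:4]=[CH2:6]` is ethene, built from C4 and C6, each a methylene carbon on both sides of the step.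

A single level serves throughout, B3LYP-D3(BJ)/def2-SVP in the gas phase, for geometries and harmonic frequencies too; in this class one molecule becomes two; the two reaction energies told here are taken between the separate, relaxed molecules of the two sides, as the product side's energy less the reactant side's. The correction of this step is -4.4 kcal/mol: its reaction energy is 27.4 kcal/mol in electronic energy and 23.0 kcal/mol with zero-point energy. Zero-point energy is what vibrations hold even at absolute zero; two molecules made from one have fewer vibrations together than the one had. Class aside, over 8,144 computed steps in which one molecule becomes two, none larger than 24 non-hydrogen atoms, the median of the corrections is -3.8 kcal/mol and four in five fall between -5.0 kcal/mol and -2.4 kcal/mol; for a step whose class is not counted, that gives: electronic reaction energy less 3.8 kcal/mol, margin 1.4 kcal/mol. Counting this class alone, 53 steps give a median correction of -4.6 kcal/mol, four in five between -5.0 kcal/mol and -4.4 kcal/mol; this step's own correction lies at the upper end of that range. On a further step of the class the estimate of the reaction energy with zero-point energy is its electronic reaction energy less 4.6 kcal/mol, give or take 0.4 kcal/mol, that range's farthest reach from its median; a margin here is on the correction alone, not on the reaction energy's own accuracy. For this step the coarser estimate is 23.6 kcal/mol, the computed value 23.0 kcal/mol: 0.6 kcal/mol away, inside the coarser rule's margin of 1.4 kcal/mol. The class's rule yields 27.4 kcal/mol less 4.6 kcal/mol, that is 22.8 kcal/mol, and leaves 0.2 kcal/mol to the computed 23.0 kcal/mol: inside the class's margin of 0.4 kcal/mol; the nearer estimate is the class's.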